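Take the ring in `COC(=O)[C:6]1=[C:4](c2ccccc2Cl)[N:2](C)[C:1](=[O:5])[C:10]1=[O:8]` and read what sits on its atoms. N2 carries a methyl group, C4 a phenyl ring with a chlorine ortho to its link to C4, and C6 the ester group; C1 carries O5 as a carbonyl oxygen, and C10 carries O8 likewise. The step as drawn, with its labels, is `COC(=O)[C:6]1=[C:4](c2ccccc2Cl)[N:2](C)[C:1](=[O:5])[C:10]1=[O:8]>>COC(=O)[C:6](/[C:4](c1ccccc1Cl)=[N:2]/C)=[C:10]=[O:8].[C-:1]#[O+:5]`. The step drawn here, read from left to right, is a loss of carbon monoxide from a pyrrole-2,3-dione to an imidoylketene. What kind of ring is this? Count it: C6, C4, N2, C1 and C10 make five atoms, with one nitrogen among them. The two carbonyl carbons, C1 and C10, are neighbours, and C1 is the one bonded to N2. C4 is the ring carbon on the other side of N2, and C6 closes the ring by its bond to C10. C6-C4 is the ring's carbon-carbon double bond. Which bonds have to go? Two bonds break, N2-C1 and C1-C10, and both belong to C1. So C1 departs with O5 as `[C-:1]#[O+:5]`, and C1-O5, drawn double in the ring, is drawn triple in that small molecule. What becomes of the atoms left behind? N2 keeps its methyl group, and N2-C4 rises to a double bond. C6-C4 drops to a single bond. C10 now has C6 as its one carbon neighbour, and C10-C6 rises to a double bond. The product `C/[N:2]=[C:4](/[C:6](=[C:10]=[O:8])C(=O)OC)c1ccccc1Cl` is an open chain: an imine at C4, which still bears the aryl group, and a ketene at C6 and C10, with O8 at its end and the ester group on C6. Counted from the reactant at its lowest located minimum: electronic energies, gas phase, geometries from B3LYP-D3(BJ)/def2-SVP throughout. From B3LYP-D3(BJ)/def2-SVP to ωB97M-V/def2-TZVP this step's barrier goes from 45.7 kcal/mol to 43.1 kcal/mol: by -2.6 kcal/mol. Over 125 steps of the class, computed alike, that change has a median of -2.7 kcal/mol; its middle eight tenths run from -3.6 kcal/mol to -1.7 kcal/mol: this step lies inside that span. A next step of this class computed alike: its barrier at B3LYP-D3(BJ)/def2-SVP plus the class's median, give or take 1.0 kcal/mol, is what to expect at ωB97M-V/def2-TZVP: it held in eight of ten or more of these steps. For this step too the sum came within the allowance: 43.0 kcal/mol, 0.1 kcal/mol from its barrier at ωB97M-V/def2-TZVP; with nothing added the two barriers lie 2.6 kcal/mol apart; this step is itself among the 125 steps counted.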